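At the reactant end of the path the ring of `COC[C@@H:1]1[CH:6]=[CH:5][CH2:3][O:8][S@:7]1=O` is whole. Its six atoms run C1, C6, C5, C3, O8, S7 and back to C1. A double bond joins C6 and C5, a methoxymethyl group stands on C1, and S7 carries a second oxygen outside the ring. C1 and S7 are both drawn as stereocentres. The reaction as drawn is `COC[C@@H:1]1[CH:6]=[CH:5][CH2:3][O:8][S@:7]1=O>>COC/[CH:1]=[CH:6]/[CH:5]=[CH2:3].O=[S:7]=[O:8]`. As drawn, from left to right, this step is a retro-hetero-Diels-Alder loss of sulfur dioxide from a sultine to a diene.

The ring bonds that break are C1-S7 and C3-O8. C1-S7 ties the carbon with the side chain to sulfur, and C3-O8 ties the ring methylene carbon to oxygen. Sulfur and oxygen are neighbours in the ring, and each is held to carbon by one of those two bonds. S7 and O8 stay joined and leave as one unit, while C1, C6, C5 and C3 stay joined as a chain of four carbons. Along that chain C6-C5 drops to a single bond, while C1-C6 and C5-C3 each rise to a double bond. O8-S7 rises to a double bond as well. The products are the diene `C=C/C=C/COC` and sulfur dioxide, `O=S=O`. Two questions stay open from these structures: where the transition state lies, and whether the two breaking bonds change together or one after the other.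

For all that comes next, energies are given in electronic energy at B3LYP-D3(BJ)/def2-SVP in the gas phase, unless something else is named, and a barrier is counted from the minimum at the reactant end of the path. For the bonds, bond orders are Wiberg bond orders in the IAO basis and charges are IAO charges.

Where does the transition state lie? The transition state comes at 38% of the stretch of the path in which the bonds change. Judged by how far the bond changes have come at the transition state, 54% on average (under 40% early, over 60% late), the transition state is central; the per cent of the stretch says where it lies on the way, which is another measure. The reacting atoms form a ring of six atoms there, in the exo shape. Of the ring bonds, C1-S7 and C3-O8 are the two to look at there: at 38% of the stretch of the path in which the bonds change the electronic energy at B3LYP-D3(BJ)/def2-SVP in the gas phase is 17.5 kcal/mol above the minimum at the reactant end of the path, with C1-S7 at 2.32 Å (bond order 0.39), C3-O8 at 1.95 Å (0.41).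

How high is the barrier? The calculation gives a barrier in electronic energy above the minimum at the reactant end of the path at B3LYP-D3(BJ)/def2-SVP in the gas phase that comes to 17.5 kcal/mol. Beside it stands a barrier in electronic energy above the minimum at the reactant end of the path at ωB97M-V/def2-TZVP//B3LYP-D3(BJ)/def2-SVP in the gas phase that comes to 23.4 kcal/mol.

Do C3-O8 and C1-S7 change together or one after the other? Along the path C3-O8 and C1-S7 change together. C3-O8 reaches half of its change at 35% of the stretch of the path in which the bonds change, and C1-S7 reaches half of its change at 37% of that stretch.

Then look again at C1-S7 and C3-O8: at 76% of the stretch of the path in which the bonds change the electronic energy at B3LYP-D3(BJ)/def2-SVP in the gas phase is 10.1 kcal/mol above the minimum at the reactant end of the path, with C1-S7 at 2.59 Å (bond order 0.14), C3-O8 at 2.46 Å (0.08). The point at 76% of that stretch is not the path's end: its energy stands 6.2 kcal/mol above the minimum at the product end of the path. For the whole step the calculation finds a reaction energy in electronic energy between the minima at the two ends of the path at B3LYP-D3(BJ)/def2-SVP in the gas phase that comes to 3.9 kcal/mol.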